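`FC(F)(F)[C@H:5]([CH2:1][CH:3]=[CH2:2])[C:4](C(F)(F)F)=[CH2:9]`

You asked: which bonds change when this molecule with two trifluoromethyl groups reacts, and how high is the barrier on the way?

Let us start with what the drawing tells you. C5 is a saturated carbon that carries one hydrogen, a trifluoromethyl group, the methylene carbon C1 and the alkene carbon C4. On the neighbouring atom, C4 carries the second trifluoromethyl group and is double-bonded to the methylene end C9. C1 is joined to C3, and C3 is double-bonded to the methylene end C2. Both trifluoromethyl groups therefore sit on C4 and C5, two neighbouring atoms of the chain C2, C3, C1, C5, C4, C9. Here is the step as drawn: `FC(F)(F)[C@H:5]([CH2:1][CH:3]=[CH2:2])[C:4](C(F)(F)F)=[CH2:9]>>FC(F)(F)/[CH:5]=[C:4](\C(F)(F)F)[CH2:9][CH2:2][CH:3]=[CH2:1]`. Read from left to right, C2-C9 forms and C1-C5 breaks. C3-C1 rises to a double bond and so does C5-C4, while C2-C3 and C4-C9 each drop to a single bond. As drawn, from left to right, this step is a Cope rearrangement.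

What would one expect from these structures alone? The forecaster pictured the six atoms of that chain passing through a single saddle in one stage. The forecaster expected the trifluoromethyl group on C5 to weaken C1-C5. It reasoned that the groups on C4 and C5 would also favour breaking over making at the saddle point, so C1-C5 should change before C2-C9. The forecaster reasoned that the new internal alkene would offer only a small driving force, and that the transition state should sit close to the middle of the path. The two groups should also bring the barrier a little beneath that of a simple hydrocarbon.

Now to the calculation, starting from the reactant end of the path. On the energies: the level is B3LYP-D3(BJ)/def2-SVP in the gas phase, the energies are given in electronic energy and a barrier is counted from the minimum at the reactant end of the path, unless something else is named. Bond orders are Wiberg bond orders in the IAO basis. Keep your eye on C2-C9 and C1-C5 on the climb: once 27% of the stretch of the path in which the bonds change lies behind, the electronic energy at B3LYP-D3(BJ)/def2-SVP in the gas phase has come to 21.5 kcal/mol above the minimum at the reactant end of the path; C2-C9 measures 2.28 Å (bond order 0.19), C1-C5 measures 1.78 Å (0.80). Stay with C2-C9 and C1-C5 at the next point: once 51% of that stretch lies behind, the energy has come to 30.8 kcal/mol; C2-C9 measures 2.03 Å (bond order 0.50), C1-C5 measures 2.06 Å (0.49).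

Where does the transition state lie? The transition state comes at 51% of the stretch of the path in which the bonds change. The blind forecast that the transition state would be central holds: judged by how far the bond changes have come at the transition state, 51% on average (under 40% early, over 60% late), the transition state is central; the per cent of the stretch says where it lies on the way, which is another measure.

Do C1-C5 and C2-C9 change in sequence, or in step? The blind forecast that C1-C5 would change before C2-C9 along the path stays open: the calculation does not settle it.

How high is the barrier? The calculation offers a barrier that comes to 36.3 kcal/mol above the minimum at the reactant end of the path, in electronic energy at ωB97M-V/def2-TZVP//B3LYP-D3(BJ)/def2-SVP in the gas phase. Beside it stands a barrier that comes to 30.8 kcal/mol above the minimum at the reactant end of the path, in electronic energy at B3LYP-D3(BJ)/def2-SVP in the gas phase. The blind forecast of 30.0 kcal/mol for the barrier in electronic energy above the minimum at the reactant end of the path at B3LYP-D3(BJ)/def2-SVP in the gas phase proved 0.8 kcal/mol too low, which counts as a hit.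

Now the number of stages: the blind forecast that the path would run in one stage holds: the path has a single stage.

The point at 51% of the stretch of the path in which the bonds change is not the path's end: its energy stands 26.4 kcal/mol above the minimum at the product end of the path. The step as drawn has a reaction energy of 4.4 kcal/mol between the minima at the two ends of the path, in electronic energy at B3LYP-D3(BJ)/def2-SVP in the gas phase. At this level the step runs uphill, so the forecaster's guess of a small driving force does not hold.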